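`C[C:9](F)=[C:8]=O.CC(C)[CH:3]=[O:7]>>CC(C)[C@@H:3]1[C@@:9](C)(F)[C:8](=O)[O:7]1`

`C[C:9](Cl)=[C:8]=O.CC(C)[CH:3]=[O:7]>>CC(C)[C@@H:3]1[C@@:9](C)(Cl)[C:8](=O)[O:7]1`

The pair shown is made of two reactions of a single class: from left to right as drawn, a [2+2] cycloaddition of a ketene with a carbonyl compound to a beta-lactone each time.

One atom is exchanged between the two reactions: where the fluoro member has fluorine on C9, the chloro member has chlorine. Each left-hand side holds two separate molecules. One is the ketene, in which C9 bears the halogen and a methyl group and is double-bonded to C8, and C8 is double-bonded to its own oxygen. The other is a carbonyl compound, the same in both members: an aldehyde with an isopropyl group on C3 and a double bond from C3 to O7. Each right-hand side holds a single molecule, the beta-lactone, whose ring has four atoms: C3, C9, C8 and O7. Two bonds are new on that side, C9-C3 and C8-O7, and they close the ring. C9-C8 drops to a single bond, and C3-O7 drops to a single bond. On both sides of both reactions the halogen stands directly on C9, an atom whose bonds change: C9 is one end of the new bond C9-C3 and one end of C9-C8.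

Structures are not part of the comparison: reactants and products are those optimised at B3LYP-D3(BJ)/def2-SVP for both levels; which member has the lower, that is the more negative, reaction energy is said only for differences above 1.0 kcal/mol; for both members the reaction energy is taken between the separate, relaxed molecules of the two sides, right-hand side less left-hand side; the four reaction energies are electronic energies, computed for the gas phase. At B3LYP-D3(BJ)/def2-SVP the fluoro member shows a reaction energy of -44.8 kcal/mol, the chloro member one of -38.3 kcal/mol, so that the fluoro member lies 6.5 kcal/mol lower. At B3LYP-D3(BJ)/def2-TZVP, -39.2 kcal/mol is computed as the reaction energy of the fluoro member, -32.4 kcal/mol as that of the chloro member; the two differ by 6.8 kcal/mol, with the fluoro member the lower. On paper, the chloro member's reaction forwards and the fluoro member's backwards add up to an exchange, whose energy is the chloro member's reaction energy less the fluoro member's. The step from B3LYP-D3(BJ)/def2-SVP to B3LYP-D3(BJ)/def2-TZVP changes the reaction energy of the fluoro member by +5.6 kcal/mol and that of the chloro member by +5.9 kcal/mol; the difference was +6.5 kcal/mol and becomes +6.8 kcal/mol: a change of 0.3 kcal/mol. The count for this class covers 461 pairs built from 357 reactions: a reaction energy shifts by 6.2 kcal/mol in the median, a difference by 0.4 kcal/mol (sizes only); eight in ten differences change by 1.1 kcal/mol at most; ranking is possible at B3LYP-D3(BJ)/def2-SVP for 393 pairs: at B3LYP-D3(BJ)/def2-TZVP the ranking comes out the same in 382, opposite in none, too close to call in 11; that count includes this pair. If the pair is a new one of this class, the difference at B3LYP-D3(BJ)/def2-SVP is kept as the estimate at B3LYP-D3(BJ)/def2-TZVP, with 1.1 kcal/mol either way covering eight cases out of ten; in 382 of the 393 ranked pairs the lower member stays the same; the 0.4 kcal/mol of a difference compares with 6.2 kcal/mol for a reaction energy on its own: at least double; whether either level is right in itself, these counts do not say. This pair's own difference changes by 0.3 kcal/mol between the two settings, within the rule's 1.1 kcal/mol; and the fluoro member keeps the lower reaction energy from B3LYP-D3(BJ)/def2-SVP to B3LYP-D3(BJ)/def2-TZVP.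

How often such an estimate holds was counted on some computed cases of the class; for further cases it may hold less often.

On the same geometries the more reliable ωB97M-V/def2-TZVP gives reaction energies of -46.7 kcal/mol for the fluoro member and -39.7 kcal/mol for the chloro member.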